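Start with what sits on the reacting atoms. In the dipole `N#C[C:9]#[N+:2][O-:5]`, C9 carries a cyano group and is joined to N2, which bears the positive formal charge; O5 at the other end bears the negative one. In the alkene `COC(=O)[C:8](Cl)=[CH2:7]`, C7 is a plain methylene end, while C8 carries both a chlorine and the methyl ester group. The new bonds are C9-C7 and O5-C8, so a ring closes; the reacting atoms form a ring of five atoms at the saddle point, with the ester carbonyl group s-cis to the reacting C7-C8 double bond. The product `COC(=O)[C@@]1(Cl)CC(C#N)=NO1` has the chlorine and the ester on the carbon next to the ring oxygen.

Now the expectations from the structures alone. The forecaster reasoned that the cyano group pulls electron density out of the dipole, and that the ester and chlorine do the same to the alkene. It reasoned that two electron-poor partners would give a weaker frontier-orbital match, so the barrier should sit somewhat above the lowest ones for this kind of dipole. The forecaster argued that the dipole should still add readily. For the reaction energy, the forecaster reasoned that two pi systems would be traded for two sigma bonds and that the charge separation of the dipole would be relieved, so a strong release of energy was expected.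

Convention before any number: barriers are counted from the separated molecules; unless something else is named they are given in electronic energy, in the gas phase, at ωB97M-V/def2-TZVP//B3LYP-D3(BJ)/def2-SVP. With that fixed, the saddle point comes out with an 11.7 kcal/mol barrier in electronic energy above the separated molecules at ωB97M-V/def2-TZVP//B3LYP-D3(BJ)/def2-SVP in the gas phase. On the height of this climb, the blind forecast of 11.5 kcal/mol for the barrier in electronic energy above the separated molecules at ωB97M-V/def2-TZVP//B3LYP-D3(BJ)/def2-SVP in the gas phase lies 0.2 kcal/mol under the calculated value and counts as a hit. The blind forecast of -49.0 kcal/mol for the reaction energy in electronic energy between the separate, relaxed molecules of the two sides at ωB97M-V/def2-TZVP//B3LYP-D3(BJ)/def2-SVP in the gas phase lies 1.7 kcal/mol over the calculated value and counts as a hit.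

Next, the same saddle point quoted in other kinds of energy. For the zero-point step, going from electronic energy to electronic energy with zero-point energy at B3LYP-D3(BJ)/def2-SVP in the gas phase moves the barrier, counted from the separated molecules, by 0.0 kcal/mol, which counts as about the same. The enthalpy of activation is the enthalpy difference between saddle point and starting molecules, meaning the electronic energy plus zero-point and thermal terms. For it, going from electronic energy to enthalpy at B3LYP-D3(BJ)/def2-SVP in the gas phase moves the barrier, counted from the separated molecules, by 0.3 kcal/mol, which counts as about the same. The free energy is another matter: going from electronic energy to free energy (harmonic, 1 atm) at B3LYP-D3(BJ)/def2-SVP in the gas phase raises the barrier, counted from the separated molecules, by 10.9 kcal/mol. This corresponds to a 22.6 kcal/mol barrier in free energy (harmonic, 1 atm) above the separated molecules at ωB97M-V/def2-TZVP//B3LYP-D3(BJ)/def2-SVP in the gas phase. Treating the low modes differently, the calculation has a 23.3 kcal/mol barrier in free energy (low modes after Grimme, 1 atm) above the separated molecules at ωB97M-V/def2-TZVP//B3LYP-D3(BJ)/def2-SVP in the gas phase. Changing the standard state as well leaves a 21.4 kcal/mol barrier in free energy (low modes after Grimme, 1 M) above the separated molecules at ωB97M-V/def2-TZVP//B3LYP-D3(BJ)/def2-SVP in the gas phase.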